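Which bonds have to be made and which are lost in `C/[N+:3]([CH2-:2])=[CH:9]\C#N.CC(=O)[C:4]#[CH:1]>>CC(=O)[C:4]1=[CH:1][C@H:9](C#N)[N:3](C)[CH2:2]1`, and what sits at each reacting atom?

C9-C1 and C2-C4 are the two bonds to make, each a new bond between the two molecules, and no pair of bonded atoms comes apart. The step drawn here, read from left to right, is a 1,3-dipolar cycloaddition of an azomethine ylide to an alkyne. On the left stands the ylide, `[CH2-:2]/[N+:3](C)=[CH:9]/C#N`. Its N3 carries a formal positive charge and a methyl group, C2 is a methylene end with a formal negative charge, and C9 bears one hydrogen and the cyano group. Beside it stands the alkyne, `[CH:1]#[C:4]C(C)=O`, in which C4 carries an acetyl group and C1 is the terminal carbon with one hydrogen. On the right stands the neutral product, `CC(=O)[C:4]1=[CH:1][C@H:9](C#N)[N:3](C)[CH2:2]1`, a five-membered ring with one nitrogen in it. C1-C4, a triple bond in the alkyne, is a double bond in the product. N3 and C9 share a double bond in the ylide and a single bond in the product. C9 is a stereocentre in the product as drawn.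

A reaction energy is the difference between the separate, relaxed molecules of the two sides; the comparison is of electronic energies in the gas phase; the geometries come from B3LYP-D3(BJ)/def2-SVP and stay the same at both levels. At M06-2X/def2-TZVP this step's reaction energy is -76.5 kcal/mol; at ωB97M-V/def2-TZVP it is -81.6 kcal/mol: a shift of -5.1 kcal/mol. Within the class, over 482 counted steps, shifts run from -6.7 kcal/mol to -4.3 kcal/mol in eight cases of ten, with a median of -5.5 kcal/mol; this step is among those counted and lies inside that span. On a further step of the class, its reaction energy at M06-2X/def2-TZVP less 5.5 kcal/mol stands for the one at ωB97M-V/def2-TZVP, usually to within 1.2 kcal/mol (how far that span reaches from its median); it is the shift's spread that the margin measures: how near either level comes to the true value is another matter. Applied to this step, the rule turns -76.5 kcal/mol into -82.0 kcal/mol (less 5.5 kcal/mol), where ωB97M-V/def2-TZVP gives -81.6 kcal/mol; the difference, 0.4 kcal/mol, is inside the margin.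

How often such an estimate holds was counted on some computed cases of the class; for further cases it may hold less often.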